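I start with the ring of five atoms in which the bonds change, and I read it off the reaction as drawn: `C[C:5](C)=[N+:1]=[N-:4].Brc1ccc(C[C:3]#[CH:2])cc1>>C[C:5]1(C)[N:1]=[N:4][CH:2]=[C:3]1Cc1ccc(Br)cc1`. The step drawn here, read from left to right, is a 1,3-dipolar cycloaddition of a diazo compound to an alkyne.

The ring runs C5, N1, N4, C2, C3 and back to C5. C5 carries two methyl groups and is doubly bonded to N1 in the reactant. N1 bears the formal plus charge and N4 the formal minus charge. On the other molecule, C2 is the terminal alkyne carbon with its hydrogen, and C3 carries the methylene group that leads to the bromophenyl ring. Two bonds form: C5-C3 and N4-C2. C5-N1 drops to a single bond. C3-C2 is triple in the alkyne and double in the ring. The product has no formal charges, and C5 is now a saturated ring carbon that still holds both methyl groups.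

So I have one saddle point and three open questions. How high is it? From which point do I count? How far does the value move when I change the method or the surroundings?

I need a convention now. Unless something else is named, an energy here is an electronic energy at ωB97M-V/def2-TZVP on geometries from B3LYP-D3(BJ)/def2-SVP in the gas phase and a barrier is counted from the separated molecules. For the climb I take a 12.8 kcal/mol barrier in electronic energy above the separated molecules at ωB97M-V/def2-TZVP//B3LYP-D3(BJ)/def2-SVP in the gas phase.

The two molecules also meet in a complex at the reactant end of the path. That minimum is a starting point of its own. Counting from it, I get a 19.2 kcal/mol barrier in electronic energy above the complex of the two partners at ωB97M-V/def2-TZVP//B3LYP-D3(BJ)/def2-SVP in the gas phase.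

Now I go back to the level that made the geometries and ask how far apart the two zeros lie. Counted from the complex of the two partners the barrier in electronic energy at B3LYP-D3(BJ)/def2-SVP in the gas phase is 8.3 kcal/mol higher than counted from the separated molecules. The depth of the complex is no sharp number here: in a double-zeta basis close partners borrow each other's basis functions, and that lowers both the complex and the transition state by a few kcal/mol against the separated molecules.

Next I hold the geometries still and swap the method. On the geometries optimised at B3LYP-D3(BJ)/def2-SVP, the saddle point's and those of the minima on both sides, the barrier in electronic energy above the separated molecules in the gas phase comes to 9.5 kcal/mol at B3LYP-D3(BJ)/def2-SVP, 8.0 kcal/mol at B3LYP-D3(BJ)/6-31G(d), 9.1 kcal/mol at PBE0-D3(BJ)/def2-SVP, 14.7 kcal/mol at ωB97X-D/def2-TZVP and 12.8 kcal/mol at ωB97M-V/def2-TZVP.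

I take the shifts one at a time. With B3LYP-D3(BJ)/def2-SVP as the reference, B3LYP-D3(BJ)/6-31G(d)//B3LYP-D3(BJ)/def2-SVP gives a barrier, counted from the separated molecules, that is 1.5 kcal/mol lower, in electronic energy in the gas phase. Then the second comparison: with B3LYP-D3(BJ)/def2-SVP as the reference, PBE0-D3(BJ)/def2-SVP//B3LYP-D3(BJ)/def2-SVP moves the barrier, counted from the separated molecules, by no more than 0.4 kcal/mol, in electronic energy in the gas phase: the two values count as about the same. And the third: with B3LYP-D3(BJ)/def2-SVP as the reference, ωB97X-D/def2-TZVP//B3LYP-D3(BJ)/def2-SVP gives a barrier, counted from the separated molecules, that is 5.2 kcal/mol higher, in electronic energy in the gas phase.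

Last come the surroundings. Going from the gas phase to a conductor-like polarizable continuum model of acetonitrile at B3LYP-D3(BJ)/def2-SVP, in electronic energy, raises the barrier, counted from the separated molecules, by 1.7 kcal/mol. Same step, second model: going from the gas phase to the SMD (solvation model based on density) continuum model of acetonitrile at B3LYP-D3(BJ)/def2-SVP, in electronic energy, raises the barrier, counted from the separated molecules, by 1.7 kcal/mol. Now another medium: going from the gas phase to a conductor-like polarizable continuum model of toluene at B3LYP-D3(BJ)/def2-SVP, in electronic energy, moves the barrier, counted from the separated molecules, by 1.0 kcal/mol: the two values count as about the same. And its second model: going from the gas phase to the SMD (solvation model based on density) continuum model of toluene at B3LYP-D3(BJ)/def2-SVP, in electronic energy, raises the barrier, counted from the separated molecules, by 1.5 kcal/mol.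

Where does the step lead? The step shows a -49.3 kcal/mol reaction energy in electronic energy between the minima at the two ends of the path at B3LYP-D3(BJ)/def2-SVP in the gas phase. The path ends on a -54.5 kcal/mol reaction energy in electronic energy between the minima at the two ends of the path at ωB97M-V/def2-TZVP//B3LYP-D3(BJ)/def2-SVP in the gas phase.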